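What can be read off before any energy is known? The hydroxymethyl reaction is drawn as `CS(=O)(=O)[N:3]=[N+:9]=[N-:6].C[C:4]#[C:2]CO>>CS(=O)(=O)[n:3]1[n:9][n:6][c:4](C)[c:2]1CO`, and the ethyl reaction as `CS(=O)(=O)[N:3]=[N+:9]=[N-:6].CC[C:2]#[C:4]C>>CC[c:2]1[n:3](S(C)(=O)=O)[n:9][n:6][c:4]1C`. The azide `CS(=O)(=O)[N:3]=[N+:9]=[N-:6]` is common to both: N3 carries the methylsulfonyl group, N9 stands in the middle, and N6 is the terminal nitrogen. N3-C2 and N6-C4 are the two bonds that form, and the product is a ring of five atoms. C4 bears a methyl group in both alkynes. The one change sits on C2, an atom that takes on a new bond: there the alkyne `C[C:4]#[C:2]CO` has a hydroxymethyl group, and `C[C:4]#[C:2]CC` has an ethyl group. Both groups join C2 through a saturated carbon, and in the hydroxymethyl group that carbon bears the hydroxyl.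

What does a change at this position do? The forecaster reasoned that the hydroxyl should pull a little density away through the saturated carbon and should slightly slow the addition. It expected a free hydroxyl on that arm to reach a sulfonyl oxygen on N3 as the ring closes. It reasoned that the transition state should acquire a contact that the separated molecules would lack, and that the ethyl group would offer no such contact. It concluded that this contact would outweigh the inductive penalty. It concluded that the hydroxymethyl member would have the lower barrier, and it guessed a figure for the gap.

The setting, unless another is named: electronic energy, ωB97M-V/def2-TZVP//B3LYP-D3(BJ)/def2-SVP, the gas phase, with a barrier measured from the separated molecules. On the direction of the effect, the blind forecast that the hydroxymethyl member would have the lower barrier holds: the barrier in electronic energy above the separated molecules at ωB97M-V/def2-TZVP//B3LYP-D3(BJ)/def2-SVP in the gas phase for the hydroxymethyl member, 15.3 kcal/mol, is lower than that for the ethyl member, 19.3 kcal/mol. The blind forecast of 1.5 kcal/mol for the gap by which the hydroxymethyl member would lie below the other, both barriers taken in electronic energy above the separated molecules at ωB97M-V/def2-TZVP//B3LYP-D3(BJ)/def2-SVP in the gas phase, came out 2.5 kcal/mol too small.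

What, then, does the change on C2 do to the barrier, counted from one member to the other? The barrier in electronic energy above the separated molecules at ωB97M-V/def2-TZVP//B3LYP-D3(BJ)/def2-SVP in the gas phase of the hydroxymethyl member lies 4.0 kcal/mol below that of the ethyl member.

That figure alone leaves open what the two transition states look like. The yardstick needs naming first: bond orders are Wiberg bond orders in the IAO basis, at B3LYP-D3(BJ)/def2-SVP. Where on the path does each saddle point stand? The transition state is early in both members. The change stands on C2. The bond to ask about is N3-C2, then N6-C4, and then how evenly the two change. Do the two members part on any of these? The two members are about the same in the mean share of their change in bond order that the two forming bonds have made, the share of its change in bond order that N3-C2 has made, the share of its change in bond order that N6-C4 has made and the synchronicity, all at the transition state.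

Where does each reaction end? The reaction energy in electronic energy between the separate, relaxed molecules of the two sides at ωB97M-V/def2-TZVP//B3LYP-D3(BJ)/def2-SVP in the gas phase for the ethyl member, -65.5 kcal/mol, is higher than that for the hydroxymethyl member, -67.5 kcal/mol.

One question is left: how far does the barrier hang on the energy method? The geometry optimisations carry energies of their own. The barrier in electronic energy above the separated molecules at B3LYP-D3(BJ)/def2-SVP in the gas phase for the ethyl member, 13.1 kcal/mol, is higher than that for the hydroxymethyl member, 6.1 kcal/mol.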